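`O=[S@@:4]1[CH2:3][CH:1]=[CH:2][C@@H:5](c2ccoc2)[O:9]1>>O=[S:4]=[O:9].c1cc(/[CH:5]=[CH:2]/[CH:1]=[CH2:3])co1`

`O=[N+]([O-])c1cccc([C@H:5]2[CH:2]=[CH:1][CH2:3][S@:4](=O)[O:9]2)c1>>O=[N+]([O-])c1cccc(/[CH:5]=[CH:2]/[CH:1]=[CH2:3])c1.O=[S:4]=[O:9]`

One class holds both reactions shown: taken from left to right as drawn, either one is a retro-hetero-Diels-Alder loss of sulfur dioxide from a sultine to a diene.

The single change between the two structures is the group on C5: a 3-furyl ring in the 3-furyl member and a 3-nitrophenyl ring in the 3-nitrophenyl member. On the left-hand side of each reaction stands one molecule, a six-membered ring of S4, C3, C1, C2, C5 and O9. In this ring, S4 also bears an exocyclic oxygen, C3 is a methylene carbon, and C1 and C2 share the double bond. On the right-hand side stand two molecules: sulfur dioxide, made up of S4, O9 and the exocyclic oxygen, and an open-chain diene with the carbon sequence C3, C1, C2, C5. The same bonds change in both members. C3-S4 breaks and C5-O9 breaks, so the right-hand side has no ring of this kind. C3-C1 rises to a double bond, C2-C5 rises to a double bond and O9-S4 rises to a double bond, while C1-C2 drops to a single bond. The varied group sits directly on C5, an atom whose bonds change, on both sides of the reaction. On the left-hand side, C5 joins it to O9 and C2; on the right-hand side, it stands on C5 at the end of the diene, joined to C2 alone. C3 and S4 lie further off, at the other end of the ring from C5.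

A difference of 1.0 kcal/mol or less is too close to call; above that, the lower reaction energy is the more negative or less positive one; reactants and products keep the structures optimised at B3LYP-D3(BJ)/def2-SVP, where their harmonic frequencies are computed as well; both reaction energies are defined alike: the difference between the separate, relaxed molecules of the two sides, with the left-hand side subtracted; the level B3LYP-D3(BJ)/def2-SVP and the gas phase are common to the four reaction energies; in the free energies the temperature is 298.15 K and each molecule is an ideal gas at 1 atm; one molecule ends as two in both reactions: translation and rotation are gained at the cost of vibration, a gain of entropy that the free energy counts and the electronic energy does not. In electronic energy the reaction energy of the 3-furyl member is 8.7 kcal/mol and that of the 3-nitrophenyl member 9.3 kcal/mol: too close to call, the difference being 0.6 kcal/mol. The reaction energies in free energy are -7.2 kcal/mol (the 3-furyl member) and -6.0 kcal/mol (the 3-nitrophenyl member); the difference comes to 1.2 kcal/mol, and the lower value belongs to the 3-furyl member. The 3-nitrophenyl member's reaction energy less the 3-furyl member's equals the energy of an exchange on paper, in which the 3-nitrophenyl member's reaction runs forwards and the 3-furyl member's backwards. The step from electronic energy to free energy changes the reaction energy of the 3-furyl member by -15.9 kcal/mol and that of the 3-nitrophenyl member by -15.3 kcal/mol; the difference was +0.6 kcal/mol and becomes +1.2 kcal/mol: a change of 0.6 kcal/mol. For this class the count runs over 240 pairs, which draw on 221 reactions: the median sizes are 16.3 kcal/mol for the shift of a reaction energy and 0.4 kcal/mol for the change of a difference; in eight pairs out of ten the change stays at 0.7 kcal/mol or less; for the 132 pairs that can be ranked in electronic energy, the ranking in free energy is the same in 121, reversed in none and too close to call in 11; this pair was itself counted. If a further pair from the class is to be judged, the difference in electronic energy is kept as the estimate in free energy, with 0.7 kcal/mol either way covering eight cases out of ten; the lower member stays the lower in 121 of 132 pairs that can be ranked; the 0.4 kcal/mol of a difference compares with 16.3 kcal/mol for a reaction energy on its own: at least double; the 0.7 kcal/mol reflects how the differences scatter, not how accurate the harmonic treatment is. This pair: a change of 0.6 kcal/mol in the difference, within the 0.7 kcal/mol that covers eight pairs in ten; in electronic energy no lower member can be named, while in free energy the 3-furyl member lies lower.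

How often such an estimate holds was counted on some computed cases of the class; for further cases it may hold less often.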